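The forecaster could see the two drawn structures, the list of bonds that change and the method to be used; it could see no energy, no distance and no bond order. The reaction is `C=[C:7](O)[C:9](C)([OH:5])[CH:2]=[CH2:6]>>C=[C:7](O)[CH:2]([CH3:6])[C:9](C)=[O:5]`. In the reactant `[CH2:6]=[CH:2][C:9](C)([OH:5])[C:7](=C)O`, C9 carries a methyl group, the hydroxyl group of O5 and H5, the vinyl group of C2 and C6, and the enol carbon C7. In the product `C=[C:7](O)[CH:2]([CH3:6])[C:9](C)=[O:5]`, the former H5 sits on C6 and C7 sits on C2. Four bonds are made or lost between the two pictures: C6-H5 forms, C7-C2 forms, O5-H5 breaks and C9-C7 breaks. As drawn, C9-O5 rises to a double bond and C2-C6 drops to a single bond. The six reacting atoms H5, O5, C9, C7, C2 and C6 close a ring at the saddle point.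

The forecaster reasoned that the hydroxyl group on C7 would make C7 a good migrating carbon. It reasoned that this should reduce the cost of stretching C9-C7 while C7-C2 was not yet well formed. The forecaster judged the product to be much more stable than the reactant, so it expected an early transition state. The new carbon-carbon contact was therefore expected to be long at that point. The forecaster thought that hydrogen transfer to an alkene carbon would come after the reorganisation of the carbon skeleton, so that O5-H5 should be only moderately stretched. For the barrier, the forecaster argued that breaking a carbon-carbon single bond together with a hydroxyl hydrogen transfer should be costly. It assumed that a neutral cyclic rearrangement with no acid or base to help would show the height it thought usual for this kind of step.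

The geometry of the saddle point comes next. The calculation gives lengths of 1.23 Å for C6-H5 and 2.31 Å for C7-C2 and 1.60 Å for O5-H5 and 1.59 Å for C9-C7 at the transition state. For what follows on bonding, the bond orders are of Wiberg's kind, in the IAO basis and the charges are IAO charges, at B3LYP-D3(BJ)/def2-SVP on the data set's geometries. On the two bonds to hydrogen the calculation gives C6-H5 with a bond order of 0.63 at the transition state and O5-H5 with a bond order of 0.24. On the two carbon-carbon bonds it gives C7-C2 with a bond order of 0.12 and C9-C7 with a bond order of 0.82. The two bonds drawn with a change of order appear as C9-O5 with a bond order of 1.15 and C2-C6 with a bond order of 1.39. Expressed as shares of each bond's change: C6-H5 has made 66% of its change in bond order, and O5-H5 has made 73% of its change in bond order. For the skeleton: C7-C2 has made 12% of its change in bond order, and C9-C7 has made 13% of its change in bond order. Setting hydrogen transfer beside the skeleton: O5-H5 is further along than C9-C7 at the transition state, and C6-H5 is further along than C7-C2 at the transition state. The forecaster's guess that hydrogen transfer would come after the reorganisation of the skeleton therefore does not hold. Over the whole ring, the four forming and breaking bonds have made 41% of their change in bond order on average at the transition state, and the calculation gives a synchronicity of 0.54 at the transition state. The charges at the ends of the transfer are -0.64 e on O5 at the transition state, 0.22 e on H5 and -0.42 e on C6.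

The question of height needs a convention: the level is B3LYP-D3/TZVP in the gas phase and the energies are given in electronic energy, unless something else is named; a barrier is counted from the reactant as the data set optimised it on its own. The RGD1 data set reports no path followed from this saddle point at a DFT level; it assigned the saddle point to this reaction with a trained classifier; the energies, at B3LYP-D3/TZVP, are the set's own, and the bond orders and charges are ours, at B3LYP-D3(BJ)/def2-SVP on the set's geometries. The calculation gives a barrier in electronic energy at B3LYP-D3/TZVP in the gas phase (above the reactant as the data set optimised it on its own) that comes to 69.5 kcal/mol. Between the two sides it gives a reaction energy of -19.4 kcal/mol in electronic energy at B3LYP-D3/TZVP in the gas phase (between the molecules of the two sides, each as the data set optimised it on its own). The back reaction has a reverse barrier of 88.9 kcal/mol in electronic energy at B3LYP-D3/TZVP in the gas phase (above the product as the data set optimised it on its own).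

The verdicts can now be taken item by item. On the new carbon-carbon bond: the blind forecast of 2.20 Å for C7-C2 at the transition state was 0.11 Å too short, which counts as a hit. On the bond from oxygen to hydrogen: the forecast of 1.20 Å for O5-H5 was 0.40 Å too short. On the position of the saddle point: the blind forecast that the transition state would be early does not hold: the transition state is central. On the barrier: the blind forecast of 33.0 kcal/mol for the barrier in electronic energy at B3LYP-D3/TZVP in the gas phase (above the reactant as the data set optimised it on its own) was 36.5 kcal/mol too low.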